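What barrier, which lengths of the forming bonds and what kind of transition state belong to the step `CC(=O)[CH:6]=[N+:4]=[N-:3].CCC/[CH:1]=[CH:8]/C>>CCC[C@H:1]1[N:3]=[N:4][C@@H:6](C(C)=O)[C@@H:8]1C`?

The forecaster could see the structures and the bonds that change, and it could see no number of the calculation. As drawn, from left to right, this step is a 1,3-dipolar cycloaddition of a diazo compound to an alkene. Partner A is `CC(=O)[CH:6]=[N+:4]=[N-:3]`, which bears N3, N4 and C6, and partner B is `C/[CH:8]=[CH:1]/CCC`, which bears C1 and C8. Two bonds form, C6-C8 and N3-C1, and the product as drawn is a ring of five atoms that holds a nitrogen-nitrogen double bond. C6 bears an acetyl group, C1 a propyl group and C8 a methyl group.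

The forecaster reasoned that the acetyl group would pull electron density out of the dipole and lower its empty orbital. It reasoned that the largest lobe of this orbital would sit on C6, a premise that is probably mistaken, as in a diazo ketone this orbital lies more on the nitrogens. The forecaster expected the two alkyl groups to make the alkene a modest donor, so that, on that premise, its filled orbital would reach toward C6. The forecaster thought that the nitrogen end would interact only weakly. C6-C8 should then be the shorter forming bond at the transition state, and N3-C1 should be noticeably longer.

For the barrier, the substituents on both alkene carbons should hinder the approach. The forecaster thought that the alkyl groups would raise the filled orbital of the alkene only mildly. The forecaster reasoned that the electronic barrier should be moderate, and that the entropy of bringing two molecules together would add to it in a free-energy barrier counted from the separated molecules. The forecaster judged that a strongly exergonic but demanding addition should have a central transition state.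

Now to the calculation. The optimised transition state has a single imaginary frequency of 463i cm-1, and the path has a single stage. Its reacting atoms form a ring of five atoms, and the carbonyl group on C6 is s-trans, with its oxygen on the side of its bond to C6 away from the double bond C6-N4.

Next, the carbon-carbon bond that forms. This structure has C6-C8 at 2.24 Å at the transition state. The forecast of 2.22 Å for C6-C8 is 0.02 Å shorter than the calculated value and counts as a hit. At the nitrogen end, the optimised geometry has N3-C1 at 2.19 Å. The forecast of 2.45 Å for N3-C1 is 0.26 Å longer than the calculated value. The finished ring has C6-C8 at 1.53 Å at the product end of the path and N3-C1 at 1.49 Å.

How far have the bonds come at the saddle point? Here bond orders are Wiberg bond orders in the IAO basis and charges are IAO charges, at B3LYP-D3(BJ)/def2-SVP. The two new bonds stand at a bond order of 0.34 for C6-C8 at the transition state and a bond order of 0.34 for N3-C1. Bonds already present in the partners show a bond order of 1.23 for C6-N4, a bond order of 1.52 for C8-C1 and a bond order of 2.25 for N4-N3. C6-C8 has made 35% of its change in bond order, and N3-C1 has made 35% of its change in bond order. On average the two forming bonds stand at 35% of their change in bond order. The blind forecast that the transition state would be central does not hold: the transition state is early.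

Energies come next, and what follows is free energy (low modes after Grimme, 1 atm) at ωB97M-V/def2-TZVP on geometries from B3LYP-D3(BJ)/def2-SVP in the gas phase, with each barrier counted from the separated molecules, wherever nothing else is named. The distortion of the partners is the opening item. The electronic distortion energy of partner B at B3LYP-D3(BJ)/def2-SVP in the gas phase, 9.7 kcal/mol, is smaller than that of partner A, 24.6 kcal/mol. Against this cost stands an electronic interaction energy of -17.9 kcal/mol between the two distorted partners at the transition state at B3LYP-D3(BJ)/def2-SVP in the gas phase. The step as a whole comes with a reaction energy that comes to -14.3 kcal/mol between the separate, relaxed molecules of the two sides, in free energy (low modes after Grimme, 1 atm) at ωB97M-V/def2-TZVP//B3LYP-D3(BJ)/def2-SVP in the gas phase. The climb to the transition state comes out as a 16.3 kcal/mol barrier above the separated molecules, in electronic energy at B3LYP-D3(BJ)/def2-SVP in the gas phase. For the free energy, the calculation gives a 35.2 kcal/mol barrier above the separated molecules, in free energy (low modes after Grimme, 1 atm) at ωB97M-V/def2-TZVP//B3LYP-D3(BJ)/def2-SVP in the gas phase. The blind forecast of 33.0 kcal/mol for the barrier in free energy (low modes after Grimme, 1 atm) above the separated molecules at ωB97M-V/def2-TZVP//B3LYP-D3(BJ)/def2-SVP in the gas phase lies 2.2 kcal/mol under the calculated value.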